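`C1C[C:7]([CH3:2])=[C:8]([C:4](C2CC2)=[O:5])C1>>C1C[C:7](=[CH2:2])/[C:8](=[C:4](/C2CC2)[OH:5])C1`

`Fc1c(F)c(F)c([C:4]([C:8]2=[C:7]([CH3:2])CCC2)=[O:5])c(F)c1F>>Fc1c(F)c(F)c(/[C:4](=[C:8]2\CCC[C:7]2=[CH2:2])[OH:5])c(F)c1F`

Each of the two reactions drawn here, read from left to right, is a [1,5] sigmatropic shift of hydrogen from a methyl group, cis to the carbonyl group, to the oxygen of an enone or enal, giving a dienol.

The two structures differ at a single place: C4 carries a cyclopropyl group in the cyclopropyl member and a pentafluorophenyl group in the pentafluorophenyl member. Each reactant is a ketone built on a five-membered carbocycle with one double bond in the ring. In both members that double bond joins the ring atoms C7 and C8. C7 bears the methyl carbon C2, which holds the migrating hydrogen H2, and C8 bears the carbonyl carbon C4, which is double-bonded to O5.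

In both reactions the H2-C2 bond breaks and the H2-O5 bond forms in the same step. Along the chain between C2 and O5 the drawn bonds alternate: C2-C7 rises to a double bond, C7-C8 drops to a single bond, C8-C4 rises to a double bond, and C4-O5 drops to a single bond.

The changed group sits on C4. That atom keeps the same three bonded neighbours from reactant to product: C8, O5 and the group itself. O5, the atom that takes up H2, is bonded directly to C4, and C2, the atom that gives up H2, lies three bonds from it. The products are dienols, each with a methylene end at C7, a double bond from the ring atom C8 out to C4, and a hydroxyl group on C4.

A gap is called only where it is larger than 1.0 kcal/mol; one set of geometries, from B3LYP-D3(BJ)/def2-SVP, serves both kinds of energy, and the harmonic frequencies come from there too; all barriers here come from one level, B3LYP-D3(BJ)/def2-SVP, in the gas phase; a barrier means, for both members, the height above the reactant at its lowest located minimum; for the free energies every molecule counts as an ideal gas at 1 atm and 298.15 K.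

The cyclopropyl member's barrier stands at 29.6 kcal/mol and the pentafluorophenyl member's at 28.1 kcal/mol in electronic energy; between the two lies a gap of 1.5 kcal/mol, the pentafluorophenyl member being the lower.

For the cyclopropyl member the barrier in free energy is 28.2 kcal/mol, for the pentafluorophenyl member it is 26.9 kcal/mol: the pentafluorophenyl member has the lower barrier, by 1.3 kcal/mol.

Between electronic energy and free energy the two barriers move by -1.4 kcal/mol (the cyclopropyl member) and -1.2 kcal/mol (the pentafluorophenyl member); with its sign, as the pentafluorophenyl member's barrier less the cyclopropyl member's, the gap reads -1.5 kcal/mol and then -1.3 kcal/mol: a move of 0.2 kcal/mol.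

For the 199 pairs counted in this class, which 138 reactions make up, the same change of the kind of energy moves a barrier by 1.6 kcal/mol in the median and a pair's gap by 0.2 kcal/mol, sizes without sign; eight of ten gaps move by 0.4 kcal/mol or less; 77 of the pairs have a gap that is called in electronic energy: in free energy the order is kept in 66 of these, turned round in none and too close to call in 11; this pair is one of those counted.

When a further pair of the class is taken up, carry the gap over from electronic energy to free energy unchanged and allow 0.4 kcal/mol, which covers eight cases of ten; a single barrier is another matter: its median move, 1.6 kcal/mol, is at least twice the gap's, 0.2 kcal/mol; these numbers are on the change of the kind of energy alone, not on how true the harmonic treatment is.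

Worked on this pair: a move of 0.2 kcal/mol, within the allowance of 0.4 kcal/mol; the pair's order holds: the pentafluorophenyl member has the lower barrier in electronic energy and in free energy.

How often such an estimate holds was counted on some computed cases of the class; for further cases it may hold less often.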